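`C[C:1]#[N+:7][CH2-:9].C[C:5](Oc1ccccc1)=[CH2:2]>>C[C:1]1=[N:7][CH2:9][C@:5](C)(Oc2ccccc2)[CH2:2]1`

`C[C:1]#[N+:7][CH2-:9].COC(=O)C[C:5](C)=[CH2:2]>>COC(=O)C[C@@:5]1(C)[CH2:9][N:7]=[C:1](C)[CH2:2]1`

The pair shown is made of two reactions of a single class: each time, from left to right as drawn, a 1,3-dipolar cycloaddition of a nitrile ylide to an alkene.

Common to the phenoxy member and the (methoxycarbonyl)methyl member is the nitrile ylide on the left-hand side: C1 carries a methyl group and is triple-bonded to N7, which bears the positive formal charge, and N7 is joined to the methylene carbon C9, which bears the negative one. Its partner in each reaction is an alkene, with a terminal methylene carbon C2 double-bonded to C5, and C5 carrying a methyl group and one further group. The right-hand side of each reaction is a single neutral molecule with a five-membered ring, running C1, N7, C9, C5, C2 and back to C1. Two bonds are new there: C1-C2 and C9-C5. Of the bonds on the left-hand side, none is gone entirely; C2-C5 drops to a single bond, and the triple bond between carbon and nitrogen becomes the ring's double bond. The formal charges are gone as well. The one group that is changed stands on C5, an atom whose bonds change, on both sides of each reaction. In the phenoxy member it is joined to C5 through its oxygen atom; in the (methoxycarbonyl)methyl member, through the methylene carbon that leads on to the ester group.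

Only the kind of energy changes; level and medium stay B3LYP-D3(BJ)/def2-SVP and the gas phase; right-hand side less left-hand side, taken between the separate, relaxed molecules of the two sides: that is either member's reaction energy; reactants and products keep the structures optimised at B3LYP-D3(BJ)/def2-SVP, where their harmonic frequencies are computed as well; lower means further towards the negative; at 1.0 kcal/mol or less apart, two reaction energies are too close to call; zero-point correction means adding, for each molecule, the energy that its harmonic vibrations keep at absolute zero.

The phenoxy member has a reaction energy of -67.7 kcal/mol in electronic energy, the (methoxycarbonyl)methyl member one of -73.6 kcal/mol; the two differ by 5.9 kcal/mol, with the (methoxycarbonyl)methyl member the lower.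

In the zero-point-corrected energy the phenoxy member shows a reaction energy of -62.0 kcal/mol, the (methoxycarbonyl)methyl member one of -67.6 kcal/mol: a difference of 5.6 kcal/mol, and the (methoxycarbonyl)methyl member lies lower.

The difference, the (methoxycarbonyl)methyl member's reaction energy less the phenoxy member's, is what a formal exchange would cost or give: the (methoxycarbonyl)methyl member's reaction forwards together with the phenoxy member's backwards.

The step from electronic energy to the zero-point-corrected energy changes the reaction energy of the phenoxy member by +5.7 kcal/mol and that of the (methoxycarbonyl)methyl member by +6.0 kcal/mol; that takes the difference from -5.9 kcal/mol to -5.6 kcal/mol: a change of 0.3 kcal/mol.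

From 315 reactions of this class 328 pairs were formed and counted: a reaction energy shifts by 6.1 kcal/mol in the median, a difference by 0.2 kcal/mol (sizes only); eight in ten differences change by 0.4 kcal/mol at most; a lower member is named in electronic energy in 225 pairs; in the zero-point-corrected energy that member stays lower in 219, gives way in none, and the call is too close in 6; this pair is one of the pairs counted for the class.

For one more pair from the class, the difference in electronic energy serves as the estimate in the zero-point-corrected energy, to within 0.4 kcal/mol eight times out of ten; in 219 of the 225 ranked pairs the lower member stays the same; single reaction energies are shifted at least twice as much, 6.1 kcal/mol against 0.2 kcal/mol in the median; the accuracy of the harmonic treatment is not what these counts test.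

The rule, applied to this pair, misses by 0.3 kcal/mol, within the 0.4 kcal/mol allowed; in electronic energy as in the zero-point-corrected energy, the lower reaction energy belongs to the (methoxycarbonyl)methyl member.

How often such an estimate holds was counted on some computed cases of the class; for further cases it may hold less often.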